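Take the drawn reaction, `N#C[C:2](/[CH:5]=[CH:6]\[CH:1]=[CH2:11])=[CH:10]/[CH:9]=[CH2:7]>>N#C[C:2]1=[CH:5]/[CH:6]=[CH:1]\[CH2:11][CH2:7]/[CH:9]=[CH:10]\1`, and start with the bonds. C11-C7 has to be made, and it is the one bond that forms; no bond breaks outright. Now walk along the chain from C11 to C7. C11-C1, C6-C5, C2-C10 and C9-C7 each drops to a single bond. C1-C6, C5-C2 and C10-C9 each rises to a double bond. Count the atoms of the product ring and you get eight. What sits on the atoms that matter? C11 and C7 are the two methylene ends of the chain. The cyano group stands on C2, an inner atom of the chain.

As drawn, from left to right, this step is an 8 pi electrocyclic ring closure of an octatetraene. The overall barrier would be counted from the lowest conformer of the tetraene; the reactant end of the computed path is a coiled form of the chain that lies above that conformer, so the small height over that end is not the overall barrier of the reaction.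

What do you need to find out? You want to know how close the two ends stand at the transition state, how far the new bond has come, and what the rest of the chain is doing by then. One convention for all of this: bond orders are Wiberg bond orders in the IAO basis and charges are IAO charges, at B3LYP-D3(BJ)/def2-SVP.

So how close are C11 and C7 at the saddle point? The optimised structure has a C11-C7 distance of 2.38 Å at the transition state, and the finished ring has a C11-C7 distance of 1.53 Å at the product end of the path. How far has the new bond come? The calculation finds a C11-C7 bond order of 0.27 at the transition state, and C11-C7 has covered 24% of the way to its product bond order.

And the chain? The two bonds at the methylene ends show a C11-C1 bond order of 1.58 and a C9-C7 bond order of 1.56. The three links that join the drawn double bonds carry a C1-C6 bond order of 1.31, a C5-C2 bond order of 1.26 and a C10-C9 bond order of 1.34. Where between reactant and product are you, then? The transition state is early.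

Does charge shift on the two methylene ends as they meet? At one end you find a charge of -0.25 e on C11 at the reactant end of the path beside a charge of -0.24 e on C11 at the transition state. At the other end you find a charge of -0.24 e on C7 at the reactant end of the path beside a charge of -0.23 e on C7 at the transition state.

Now for the energies: unless the sentence names something else, read every energy as electronic energy at ωB97M-V/def2-TZVP on geometries from B3LYP-D3(BJ)/def2-SVP in the gas phase and every barrier as measured from the minimum at the reactant end of the path. How high is the climb to the saddle point along the computed path? The calculation gives a 5.4 kcal/mol barrier at ωB97M-V/def2-TZVP//B3LYP-D3(BJ)/def2-SVP in the gas phase, in electronic energy, above the minimum at the reactant end of the path. And where does the step end? It ends at the eight-membered ring, with a -26.1 kcal/mol reaction energy at ωB97M-V/def2-TZVP//B3LYP-D3(BJ)/def2-SVP in the gas phase, in electronic energy, between the minima at the two ends of the path.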